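The trimethylsilyl member: `C[Si](C)(C)/[CH:9]=[CH:10]/[CH:8]=[CH:2]\[CH:1]=[CH:6]/[CH3:3]>>C[Si](C)(C)[CH2:9]/[CH:10]=[CH:8]\[CH:2]=[CH:1]/[CH:6]=[CH2:3]`

The methyl member: `C/[CH:9]=[CH:10]/[CH:8]=[CH:2]\[CH:1]=[CH:6]/[CH3:3]>>C[CH2:9]/[CH:10]=[CH:8]\[CH:2]=[CH:1]/[CH:6]=[CH2:3]`

As drawn, from left to right, either reaction is a [1,7]-sigmatropic hydrogen shift.

Same in both members: an open-chain conjugated triene whose seven chain carbons run C3, C6, C1, C2, C8, C10, C9. C3 is a saturated chain end with three hydrogens, H3 among them. C9, at the other end, is a vinylic carbon with one hydrogen and one substituent. Also the same in both: H3-C3 breaks and H3-C9 forms, which takes H3 from one chain end to the other. Along the chain, C3-C6, C1-C2 and C8-C10 each rise to a double bond, while C6-C1, C2-C8 and C10-C9 each drop to a single bond.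

The one thing changed is the substituent on C9. In the trimethylsilyl member it is a trimethylsilyl group, its silicon bonded straight to C9; in the methyl member it is a methyl group, and that reactant is an octatriene with a methyl at each end. Either way the group sits on an atom that gains a bond, the one that receives H3.

Products: C3 ends up a terminal methylene, C9 a saturated carbon with two hydrogens and the group. The trimethylsilyl member gives a triene capped by a trimethylsilylmethyl group, the methyl member one capped by an ethyl group.

All barriers here come from one level, B3LYP-D3(BJ)/def2-SVP, in the gas phase; each structure is optimised at B3LYP-D3(BJ)/def2-SVP, and the harmonic frequencies are computed on it at the same level; both members' barriers are counted from the reactant at its lowest located minimum; at 1.0 kcal/mol or less a gap counts as too close to call; the free energies are for 298.15 K, each molecule taken as an ideal gas at 1 atm.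

The barriers in electronic energy are 22.7 kcal/mol for the trimethylsilyl member and 24.5 kcal/mol for the methyl member; the trimethylsilyl member's is the lower by 1.8 kcal/mol.

In free energy the calculation gives 21.8 kcal/mol for the trimethylsilyl member and 24.2 kcal/mol for the methyl member; the gap is 2.4 kcal/mol, and the lower barrier is the trimethylsilyl member's.

With the change of the kind of energy the trimethylsilyl member's barrier moves by -0.9 kcal/mol and the methyl member's by -0.3 kcal/mol; the gap between the two, counted as the methyl member's barrier less the trimethylsilyl member's, changes from +1.8 kcal/mol to +2.4 kcal/mol, by 0.6 kcal/mol.

Among 169 counted pairs that 71 reactions of the class form, barriers move by 0.7 kcal/mol in the median, gaps by 0.3 kcal/mol, each taken without its sign; in eight of ten pairs the gap moves by 0.7 kcal/mol at most; of the 106 pairs whose gap is called in electronic energy, the order in free energy is the same in 83, the reverse in none and too close to call in 23; this pair is one of those counted.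

Where a further pair of the class comes in, carry the gap over from electronic energy to free energy unchanged and allow 0.7 kcal/mol, which covers eight cases of ten; a single barrier is another matter: its median move, 0.7 kcal/mol, is at least twice the gap's, 0.3 kcal/mol; these numbers are on the change of the kind of energy alone, not on how true the harmonic treatment is.

Worked on this pair: a move of 0.6 kcal/mol, within the allowance of 0.7 kcal/mol; the pair's order holds: the trimethylsilyl member has the lower barrier in electronic energy and in free energy.

How often such an estimate holds was counted on some computed cases of the class; for further cases it may hold less often.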